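Both paths start from the same two molecules, the azide `N#CC[N:7]=[N+:5]=[N-:3]` and the bromoalkyne `Br[C:9]#[CH:1]`. Both end in a triazole, a ring of five atoms made up of N7, N5, N3, C9 and C1. On each path two bonds form, one from each end of the azide chain to one carbon of the alkyne. The central nitrogen, N5, gains no new partner. The cyanomethyl group stays on N7, the bromine stays on C9, and the hydrogen stays on C1. A synthetic chemist looks at this pair and asks one plain thing: which way round do the two molecules meet?

There are two ways to line them up. In the first, `N#CC[N:7]=[N+:5]=[N-:3].Br[C:9]#[CH:1]>>N#CC[n:7]1[n:5][n:3][c:9](Br)[cH:1]1`, N7-C1 forms and N3-C9 forms. The carbon with the bromine goes to the terminal nitrogen, and the hydrogen-bearing carbon ends up beside the nitrogen that carries the cyanomethyl group. In the second, `N#CC[N:7]=[N+:5]=[N-:3].Br[C:9]#[CH:1]>>N#CC[n:7]1[n:5][n:3][cH:1][c:9]1Br`, N7-C9 forms and N3-C1 forms. Now the bromine-bearing carbon sits directly beside the nitrogen with the cyanomethyl group. The two products hold the same atoms in the same kind of ring, and they differ in where the bromine sits.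

That leaves several open questions. How far have the two new bonds come at each transition state, and does one run ahead of the other? How high is each barrier, and which comes out lower? Do the two products differ in energy? What differs between the two transition states?

Start with the bonds. Bond orders are Wiberg bond orders in the IAO basis and charges are IAO charges, at B3LYP-D3(BJ)/def2-SVP. Take the pairing with the substituted carbon on the terminal nitrogen. N7-C1 has made 22% of its change in bond order at the transition state of the substituted carbon at terminal nitrogen path, and N3-C9 has made 20% of its change in bond order. At the transition state of the substituted carbon at terminal nitrogen path, N7-C1 and N3-C9 are about equally far along.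

Now the other pairing. N7-C9 has made 21% of its change in bond order at the transition state of the substituted carbon at substituted nitrogen path, and N3-C1 has made 21% of its change in bond order. At the transition state of the substituted carbon at substituted nitrogen path, N7-C9 and N3-C1 are about equally far along. For the position along the path, the transition state is early in both paths.

Next come the heights, the numbers a chemist reaches for when choosing between two isomers. Barriers are counted from the separated molecules; unless something else is named they are given in electronic energy, in the gas phase, at ωB97M-V/def2-TZVP//B3LYP-D3(BJ)/def2-SVP. In the calculation, going from the substituted carbon at terminal nitrogen path to the substituted carbon at substituted nitrogen path lowers the barrier in electronic energy above the separated molecules at ωB97M-V/def2-TZVP//B3LYP-D3(BJ)/def2-SVP in the gas phase by 1.4 kcal/mol, from 20.3 kcal/mol to 18.9 kcal/mol. The substituted carbon at substituted nitrogen path is favoured over the substituted carbon at terminal nitrogen path, of the paths computed.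

Does the gap already show in the products? Looking at the two ends of the paths, the reaction energy in electronic energy between the separate, relaxed molecules of the two sides at ωB97M-V/def2-TZVP//B3LYP-D3(BJ)/def2-SVP in the gas phase on the substituted carbon at terminal nitrogen path, -76.6 kcal/mol, and that on the substituted carbon at substituted nitrogen path, -76.1 kcal/mol, are about the same.

Back to the transition states, and to the atoms of the azide ends. The two paths are about the same in the charge on N7 and the charge on N3, all at the transition state. The alkyne carbons are the next place to look. The computed structure for the terminal nitrogen pairing carries -0.19 e on C1 at the transition state of the substituted carbon at terminal nitrogen path and -0.18 e on C9. Its rival carries -0.15 e on C9 at the transition state of the substituted carbon at substituted nitrogen path and -0.22 e on C1.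

One last question remains: how do the two barriers compare at the level used for the geometries? The barrier in electronic energy above the separated molecules at B3LYP-D3(BJ)/def2-SVP in the gas phase on the substituted carbon at terminal nitrogen path, 14.9 kcal/mol, is higher than that on the substituted carbon at substituted nitrogen path, 13.1 kcal/mol.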